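On seeing `FC(F)(F)/[CH:7]=[CH:8]/[CH:1]=[CH2:9].FC(F)[CH:3]=[O:4]>>FC(F)[C@@H:3]1[CH2:9][CH:1]=[CH:8][C@@H:7](C(F)(F)F)[O:4]1`, the forecaster thought of a poor match between two partners, each carrying a fluorinated group.

The step drawn here, read from left to right, is a hetero-Diels-Alder reaction of a diene with a heterodienophile.

Partner A is `[CH2:9]=[CH:1]/[CH:8]=[CH:7]/C(F)(F)F`, which bears C1, C7, C8 and C9, and partner B is `[O:4]=[CH:3]C(F)F`, which bears C3 and O4. The drawing shows the trifluoromethyl group on C7 and the difluoromethyl group on C3. C9-C3 and C7-O4 form, and a ring of six atoms closes. C1-C8 rises to a double bond, while C9-C1, C8-C7 and C3-O4 each drop to a single bond. The path treated here is the exo one.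

What would a reader of these structures alone look for? The forecaster reasoned that the trifluoromethyl group on C7 would make partner A a poor donor. It argued that the difluoromethyl group on C3 would make that carbon very electrophilic and would weaken the oxygen as a donor. Two partners so matched should face a barrier above that of a simple diene with a simple aldehyde.

The forecaster reasoned that the unsubstituted end C9 would be the most nucleophilic carbon of partner A and C3 the electrophilic centre. C9-C3 should therefore be short at the transition state. C7-O4 should be much longer, joining a carbon deactivated by the trifluoromethyl group to a weakly donating oxygen. The forecaster concluded that this mismatch between the two bonds would put the transition state at a central position on the path.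

How high is the climb? Unless something else is named, an energy here is an electronic energy at ωB97M-V/def2-TZVP on geometries from B3LYP-D3(BJ)/def2-SVP in the gas phase and a barrier is counted from the separated molecules. In the calculation, on the geometries optimised at B3LYP-D3(BJ)/def2-SVP, the saddle point's and those of the minima on both sides, the barrier in electronic energy above the separated molecules in the gas phase comes to 15.0 kcal/mol at B3LYP-D3(BJ)/def2-SVP, 14.1 kcal/mol at B3LYP-D3(BJ)/6-31G(d), 16.2 kcal/mol at M06-2X/6-31G(d), 17.8 kcal/mol at PBE0-D3(BJ)/def2-TZVP and 22.2 kcal/mol at ωB97M-V/def2-TZVP. The blind forecast of 28.0 kcal/mol for the barrier in electronic energy above the separated molecules at ωB97M-V/def2-TZVP//B3LYP-D3(BJ)/def2-SVP in the gas phase proved 5.8 kcal/mol too high.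

Where does the step end up? Across the whole step the calculation has a reaction energy that comes to -34.2 kcal/mol in electronic energy between the separate, relaxed molecules of the two sides at ωB97M-V/def2-TZVP//B3LYP-D3(BJ)/def2-SVP in the gas phase.

Does a surrounding continuum shift the climb? Going from the gas phase to the SMD (solvation model based on density) continuum model of acetonitrile at B3LYP-D3(BJ)/def2-SVP, in electronic energy, moves the barrier, counted from the separated molecules, by 0.5 kcal/mol: the two values count as about the same. Going from the gas phase to the SMD (solvation model based on density) continuum model of toluene at B3LYP-D3(BJ)/def2-SVP, in electronic energy, moves the barrier, counted from the separated molecules, by 0.5 kcal/mol: the two values count as about the same.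

How many stages does the path have? The path has a single stage, and its saddle point has a single imaginary frequency of 481i cm-1.

What do the two new bonds look like at that saddle point? The optimised structure has C9-C3 at 2.07 Å at the transition state. The forecast of 2.05 Å for C9-C3 proved 0.02 Å too short, which counts as a hit. The second new bond stands at C7-O4 at 2.05 Å. The forecast of 2.35 Å for C7-O4 proved 0.30 Å too long. The finished ring has C9-C3 at 1.53 Å at the product end of the path and C7-O4 at 1.41 Å. In the motion across the saddle point, C9-C3 makes up 67% of the stretching of the two forming bonds in the imaginary mode, and C7-O4 makes up 33% of the stretching of the two forming bonds in the imaginary mode.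

What does it cost to bring the two molecules into their shapes at the saddle point? The electronic distortion energy of partner B at B3LYP-D3(BJ)/def2-SVP in the gas phase, 14.5 kcal/mol, is smaller than that of partner A, 24.6 kcal/mol. Set against this cost stands an electronic interaction energy of -24.0 kcal/mol between the two distorted partners at the transition state at B3LYP-D3(BJ)/def2-SVP in the gas phase.

Which pair of frontier orbitals stands closer in energy? Across the two partners, the gap from the HOMO of partner B to the LUMO of partner A at B3LYP-D3(BJ)/def2-SVP, 6.1 eV, is larger than the gap from the HOMO of partner A to the LUMO of partner B at B3LYP-D3(BJ)/def2-SVP, 5.3 eV.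

One convention comes in now: by bond order is meant the Wiberg bond order in the IAO basis, by charge the IAO charge, at B3LYP-D3(BJ)/def2-SVP. How far has each bond travelled at the saddle point? The two new bonds show a C9-C3 bond order of 0.45 at the transition state and a C7-O4 bond order of 0.33. Within partner A the calculation has a C1-C8 bond order of 1.40, a C9-C1 bond order of 1.43 and a C8-C7 bond order of 1.47. The carbonyl of partner B shows a C3-O4 bond order of 1.47. C9-C3 has made 45% of its change in bond order, and C7-O4 has made 34% of its change in bond order. The two forming bonds have made 39% of their change in bond order on average. The blind forecast that the transition state would be central does not hold: this is an early transition state.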